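`[BH3-:1][NH3+:6].CC/[CH:2]=[N:3]/C`

We start with what has to be made and what has to be broken. H6-N3 forms, H1-C2 forms, H6-N6 breaks and B1-H1 breaks, and C2-N3 drops to a single bond. That makes two bonds that form and two that break.

Let us put the partners on the board. On the left we draw `[BH3-:1][NH3+:6]`, where boron carries a formal negative charge and nitrogen a formal positive one. B1 holds three hydrogens, H1 among them, and N6 holds three, H6 among them. Next to it we draw `CC/[CH:2]=[N:3]/C`, with a double bond between C2 and N3, an ethyl group on C2 and a methyl group on N3.

On the right we draw `[BH2:1][NH2:6]` and `CC[CH2:2][NH:3]C`. The formal charges are gone. B1 and N6 each carry two hydrogens, N3 now holds the former H6, and C2 now holds the former H1. So the hydrogen on nitrogen ends up on nitrogen, and the hydrogen on boron ends up on carbon.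

What do we want to know from the path between these two sides? How high is the barrier? Where on the path does the transition state lie? Does the path run in a single stage, or does it stop at an intermediate? And do the bonds to H6 and H1 change together or one after the other?

We agree on our terms at the board: the level is B3LYP-D3(BJ)/def2-SVP in the gas phase and the energies are given in electronic energy, unless something else is named; a barrier is counted from the complex of the two partners. In the same way, the charges are IAO charges and the bond orders are of Wiberg's kind, in the IAO basis.

Now we walk along the path from the reactant end. We mark the two travelling hydrogens, H6 and H1, with their four bonds, and in the calculation at 4% of the stretch of the path in which the bonds change the electronic energy at B3LYP-D3(BJ)/def2-SVP in the gas phase is 9.9 kcal/mol above the complex of the two partners, with H6-N3 at 1.67 Å (bond order 0.15), H1-C2 at 2.05 Å (0.06), H6-N6 at 1.06 Å (0.75), B1-H1 at 1.23 Å (0.91).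

Next we turn to the saddle point and ask where on the path it lies. The transition state comes at 40% of the stretch of the path in which the bonds change, and judged by how far the bond changes have come, the transition state is early. The saddle point presents a barrier in electronic energy above the complex of the two partners at B3LYP-D3(BJ)/def2-SVP in the gas phase that comes to 17.8 kcal/mol. Right beside it we write a barrier in electronic energy above the complex of the two partners at ωB97M-V/def2-TZVP//B3LYP-D3(BJ)/def2-SVP in the gas phase that comes to 21.8 kcal/mol.

Is there anything on the path besides this one saddle point? The path runs in one stage.

Now we take the two travelling hydrogens in turn, at the saddle point itself. For the hydrogen moving between the two nitrogens, H6-N6 and H6-N3 are about equally far along at the transition state. For the hydrogen moving from boron to carbon, at the transition state, B1-H1 and H1-C2 are about equally far along.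

We also want the whole stretch on the board, with a mark for each bond. Taking H6 on its own, H6-N3 is half changed at 44% of the stretch of the path in which the bonds change, and H6-N6 is half changed at 44% of that stretch. Turning to H1, H1-C2 is half changed at 51% of that stretch, and B1-H1 is half changed at 49% of that stretch.

Now we walk on toward the product end and the two molecules we drew on the right. Again we mark H6 and H1 with their four bonds, and the calculation finds that at 98% of the stretch of the path in which the bonds change the electronic energy at B3LYP-D3(BJ)/def2-SVP in the gas phase is 12.3 kcal/mol below the complex of the two partners, with H6-N3 at 1.02 Å (bond order 0.88), H1-C2 at 1.12 Å (0.86), H6-N6 at 2.05 Å (0.04), B1-H1 at 1.91 Å (0.08).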